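The task is to follow the step `C[C:2](C)=[S+:5][O-:3].FC(F)[C:9]1=[CH:7]CCC1>>C[C:2]1(C)[S:5][O:3][C@@:9]2(C(F)F)CCC[C@@H:7]12` along its path and to state where the transition state lies and how high the barrier is.

At the reactant end stand `C[C:2](C)=[S+:5][O-:3]` and `FC(F)[C:9]1=[CH:7]CCC1`. In the first, C2 carries two methyl groups and a double bond to S5, which bears a positive formal charge and a single bond to O3, which bears a negative formal charge. In the second, C7 and C9 are the two ends of the ring double bond; C9 carries the difluoromethyl group and C7 carries one hydrogen. As drawn, from left to right, this step is a 1,3-dipolar cycloaddition of a sulfine (a thiocarbonyl oxide) to an alkene. The ring that holds the reacting double bond sits under the dipole's middle atom, and the group on that ring's reacting carbon points away from that atom.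

The drawn product is `C[C:2]1(C)[S:5][O:3][C@@:9]2(C(F)F)CCC[C@@H:7]12`. In it, C2, S5, O3, C9 and C7 stand in one new ring, which shares C7-C9 with the old ring. C9 carries O3 beside the difluoromethyl group, C7 carries C2, and C2 keeps both methyl groups and its bond to S5. Two bonds form, C2-C7 and O3-C9. C2-S5 drops to a single bond, and C7-C9 drops to a single bond. S5-O3 is drawn single on both sides.

What follows is electronic energy at B3LYP-D3(BJ)/def2-SVP in the gas phase wherever nothing else is named, with each barrier counted from the complex of the two partners. The charges are IAO charges and the bond orders are of Wiberg's kind, in the IAO basis. Three things are open: where the transition state lies on the path, how high the barrier is, and how far the bond changes have come at that point.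

Where does the transition state lie? The transition state lies at 43% of the stretch of the path in which the bonds change. The atoms to look at there are C2 with C7 and O3 with C9: at 43% of the stretch of the path in which the bonds change the electronic energy at B3LYP-D3(BJ)/def2-SVP in the gas phase is 20.7 kcal/mol above the complex of the two partners, with C2-C7 at 2.23 Å (bond order 0.39), O3-C9 at 2.19 Å (0.29).

How high is the barrier? The calculation gives a barrier of 20.7 kcal/mol in electronic energy above the complex of the two partners at B3LYP-D3(BJ)/def2-SVP in the gas phase. Beside it stands a barrier of 27.5 kcal/mol in electronic energy above the complex of the two partners at ωB97M-V/def2-TZVP//B3LYP-D3(BJ)/def2-SVP in the gas phase.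

How far have the bond changes come at that point? Judged by how far the bond changes have come at the transition state, 35% on average (under 40% early, over 60% late), the transition state is early; the per cent of the stretch says where it lies on the way, which is another measure. The path runs in one stage.

Next come C2-C7 and O3-C9 again: at 75% of the stretch of the path in which the bonds change the electronic energy at B3LYP-D3(BJ)/def2-SVP in the gas phase is 4.9 kcal/mol above the complex of the two partners, with C2-C7 at 1.85 Å (bond order 0.82), O3-C9 at 1.88 Å (0.67). The point at 75% of that stretch is not the path's end: its energy stands 37.2 kcal/mol above the minimum at the product end of the path. The whole step carries a -32.3 kcal/mol reaction energy in electronic energy between the minima at the two ends of the path at B3LYP-D3(BJ)/def2-SVP in the gas phase. A basis as small as def2-SVP describes oxidised sulfur poorly. With the geometries unchanged, a better level, ωB97M-V/def2-TZVP, gives this step a reaction energy of -28.5 kcal/mol.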